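Two bonds have to be made in `CC(=O)[C:1]#[N+:3][O-:8].N#C/[CH:4]=[CH:2]/C(F)(F)F>>CC(=O)[C:1]1=[N:3][O:8][C@H:2](C(F)(F)F)[C@H:4]1C#N`: C1-C4 and O8-C2. Nothing has to be broken outright as drawn: C4-C2 drops to a single bond, and C1-N3, drawn triple on the left, is drawn double on the right. C1 carries the acetyl group, C4 the cyano group and C2 the trifluoromethyl group, and the product holds a ring of five atoms: C1, N3, O8, C2 and C4. The step drawn here, read from left to right, is a 1,3-dipolar cycloaddition of a nitrile oxide to an alkene.

At the saddle point the reacting atoms form a ring of five atoms. That saddle point and the minima on both sides were optimised at B3LYP-D3(BJ)/def2-SVP, and every other level here is a single point on those structures. What I want to know is plain: how high does the saddle point stand above the two starting molecules? And how far does that number differ from level to level? The level is B3LYP-D3(BJ)/def2-SVP in the gas phase and the energies are given in electronic energy, unless something else is named; a barrier is counted from the separated molecules.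

At the level of the geometry itself, the step has a 5.9 kcal/mol barrier in electronic energy above the separated molecules at B3LYP-D3(BJ)/def2-SVP in the gas phase. The first single point, with a second basis set, brings a 4.6 kcal/mol barrier in electronic energy above the separated molecules at B3LYP-D3(BJ)/6-31G(d)//B3LYP-D3(BJ)/def2-SVP in the gas phase. A different method on the original basis set gives a 5.9 kcal/mol barrier in electronic energy above the separated molecules at PBE0-D3(BJ)/def2-SVP//B3LYP-D3(BJ)/def2-SVP in the gas phase. Two single points then share one method across two basis sets. The first of that pair shows a 10.2 kcal/mol barrier in electronic energy above the separated molecules at M06-2X/6-311+G(d,p)//B3LYP-D3(BJ)/def2-SVP in the gas phase. The second of the pair shows a 12.5 kcal/mol barrier in electronic energy above the separated molecules at M06-2X/def2-TZVP//B3LYP-D3(BJ)/def2-SVP in the gas phase. The last single point brings an 11.2 kcal/mol barrier in electronic energy above the separated molecules at ωB97X-D/6-311+G(d,p)//B3LYP-D3(BJ)/def2-SVP in the gas phase.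

Now the reaction energies, in the same order of levels. The calculation starts with a -41.7 kcal/mol reaction energy in electronic energy between the separate, relaxed molecules of the two sides at B3LYP-D3(BJ)/def2-SVP in the gas phase. Next stands a -45.0 kcal/mol reaction energy in electronic energy between the separate, relaxed molecules of the two sides at B3LYP-D3(BJ)/6-31G(d)//B3LYP-D3(BJ)/def2-SVP in the gas phase. The third entry is a -48.4 kcal/mol reaction energy in electronic energy between the separate, relaxed molecules of the two sides at PBE0-D3(BJ)/def2-SVP//B3LYP-D3(BJ)/def2-SVP in the gas phase. The pair that shares one method has a -48.8 kcal/mol reaction energy in electronic energy between the separate, relaxed molecules of the two sides at M06-2X/6-311+G(d,p)//B3LYP-D3(BJ)/def2-SVP in the gas phase. Its second member has a -46.2 kcal/mol reaction energy in electronic energy between the separate, relaxed molecules of the two sides at M06-2X/def2-TZVP//B3LYP-D3(BJ)/def2-SVP in the gas phase. The last single point has a -45.5 kcal/mol reaction energy in electronic energy between the separate, relaxed molecules of the two sides at ωB97X-D/6-311+G(d,p)//B3LYP-D3(BJ)/def2-SVP in the gas phase.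

Back to the barrier, with each single point set against the level of the geometry. For the second basis set on the original method, in electronic energy in the gas phase, the change from B3LYP-D3(BJ)/def2-SVP to B3LYP-D3(BJ)/6-31G(d)//B3LYP-D3(BJ)/def2-SVP lowers the barrier, counted from the separated molecules, by 1.4 kcal/mol. With the different method on the original basis set, in electronic energy in the gas phase, the change from B3LYP-D3(BJ)/def2-SVP to PBE0-D3(BJ)/def2-SVP//B3LYP-D3(BJ)/def2-SVP moves the barrier, counted from the separated molecules, by 0.0 kcal/mol, which counts as about the same. Turning to the pair that shares one method, in electronic energy in the gas phase, the change from B3LYP-D3(BJ)/def2-SVP to M06-2X/6-311+G(d,p)//B3LYP-D3(BJ)/def2-SVP raises the barrier, counted from the separated molecules, by 4.3 kcal/mol. For the second member of that pair, in electronic energy in the gas phase, the change from B3LYP-D3(BJ)/def2-SVP to M06-2X/def2-TZVP//B3LYP-D3(BJ)/def2-SVP raises the barrier, counted from the separated molecules, by 6.5 kcal/mol. And for the last single point, in electronic energy in the gas phase, the change from B3LYP-D3(BJ)/def2-SVP to ωB97X-D/6-311+G(d,p)//B3LYP-D3(BJ)/def2-SVP raises the barrier, counted from the separated molecules, by 5.3 kcal/mol.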